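`N#Cc1cccc([C@@H:7]([CH3:6])[O:1][CH:8]=[O:2])c1>>N#Cc1cccc([CH:7]=[CH2:6])c1.[O:1]=[CH:8][OH:2]`

`Fc1ccccc1[C@@H:7]([CH3:6])[O:1][CH:8]=[O:2]>>Fc1ccccc1[CH:7]=[CH2:6].[O:1]=[CH:8][OH:2]`

As drawn, from left to right, either reaction is an ester pyrolysis (syn elimination of an acid from a carboxylic or carbonic ester).

In the 3-cyanophenyl member and the 2-fluorophenyl member alike, the reactant is a formate ester of a secondary alcohol: the ester oxygen O1 links the formyl carbon C8, which carries the carbonyl oxygen O2, to C7, and C7 also bears the methyl carbon C6 and an aromatic ring. In each reaction H6 passes from C6 to O2: H6-C6 breaks, H6-O2 forms, and C7-O1 breaks in the same step. C6-C7 rises to a double bond, O1-C8 rises to a double bond, and C8-O2 drops to a single bond. The reacting atoms form a ring of six atoms at the transition state. The one group that differs is the aryl group on C7, an atom that loses a bond. In the 3-cyanophenyl member the ring bears a cyano group at the meta position; in the 2-fluorophenyl member it bears a fluorine atom at the ortho position, on the ring carbon next to the one bonded to C7. Each reaction gives formic acid, built from O1, C8, O2 and H6, and a styrene that keeps the aryl group of its member on the new C6-C7 double bond.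

Electronic energy and the gas phase apply to every barrier here; each structure is the one optimised at B3LYP-D3(BJ)/def2-SVP, whatever the level of its energy; at 1.0 kcal/mol or less a gap counts as too close to call; the two barriers have the same kind of zero: the reactant at its lowest located minimum.

The 3-cyanophenyl member comes to a barrier of 44.4 kcal/mol at B3LYP-D3(BJ)/def2-SVP, the 2-fluorophenyl member to one of 43.5 kcal/mol; at 0.9 kcal/mol apart the two are too close to call.

At B3LYP-D3(BJ)/def2-TZVP the barrier is 43.2 kcal/mol for the 3-cyanophenyl member and 41.8 kcal/mol for the 2-fluorophenyl member; between the two lies a gap of 1.4 kcal/mol, the 2-fluorophenyl member being the lower.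

The 3-cyanophenyl member's barrier moves by -1.2 kcal/mol from B3LYP-D3(BJ)/def2-SVP to B3LYP-D3(BJ)/def2-TZVP, the 2-fluorophenyl member's by -1.7 kcal/mol; the gap, the 2-fluorophenyl member's barrier less the 3-cyanophenyl member's, goes from -0.9 kcal/mol to -1.4 kcal/mol: a move of 0.5 kcal/mol.

For the 157 pairs counted in this class, which 169 reactions make up, barriers move by 1.2 kcal/mol in the median, gaps by 0.5 kcal/mol, each taken without its sign; in eight of ten pairs the gap moves by 1.2 kcal/mol at most; of the 105 pairs whose gap is called at B3LYP-D3(BJ)/def2-SVP, the order at B3LYP-D3(BJ)/def2-TZVP is the same in 94, the reverse in none and too close to call in 11; this pair is among those counted.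

Turning to a further pair of the class, carry the gap over from B3LYP-D3(BJ)/def2-SVP to B3LYP-D3(BJ)/def2-TZVP unchanged and allow 1.2 kcal/mol, which covers eight cases of ten; a barrier by itself moves by 1.2 kcal/mol in the median, at least twice as far as a gap (0.5 kcal/mol); none of these numbers says how accurate either level is.

With 0.5 kcal/mol, the move of this pair's gap lies within the allowance of 1.2 kcal/mol; and an order that cannot be called at B3LYP-D3(BJ)/def2-SVP is called at B3LYP-D3(BJ)/def2-TZVP: the lower barrier is the 2-fluorophenyl member's.

How often such an estimate holds was counted on some computed cases of the class; for further cases it may hold less often.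

B3LYP-D3(BJ)/def2-TZVP puts the barriers too low: on the same geometries ωB97M-V/def2-TZVP gives 50.6 kcal/mol for the 3-cyanophenyl member and 49.6 kcal/mol for the 2-fluorophenyl member.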